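`C/[C:3]([CH:7]=[CH2:1])=[CH:2]\N`

Note to self, reading the drawing: C3 carries a methyl group and a vinyl group, C2 carries an amino group and one hydrogen, and the vinyl group ends in C1, a terminal methylene. The step as drawn: `C/[C:3]([CH:7]=[CH2:1])=[CH:2]\N>>C[C:3]1=[CH:7][CH2:1][C@@H:2]1N`. Sorted by what happens to the bonds, this step stands with steps that start from one molecule, from a public data set, recomputed alike, in which likewise a carbon-carbon bond forms, a carbon-carbon single bond becomes a double bond and two carbon-carbon double bonds become single bonds. The class takes in which changing bonds share an atom and leaves out all else in a structure; in size the members go up to 10 non-hydrogen atoms. The reactant is an open-chain conjugated diene with the amino group at one terminus, which also makes it an enamine. Its double bonds are C3-C2 and C7-C1, linked through the single bond C3-C7. Across the C3-C2 double bond, the amino group is drawn cis to the methyl group and trans to the vinyl group. C7 bears one hydrogen. The two termini of the diene are C2 and C1, and C2-C1 is the one bond that forms. C3-C2 drops to a single bond, C7-C1 drops to a single bond, and C3-C7 rises to a double bond. At the saddle point the reacting atoms C1, C2, C3 and C7 form a ring of four atoms. The product is a cyclobutene: C2 is now a ring stereocentre bearing the amino group and one hydrogen, C1 is a ring methylene, and the ring's alkene carbon C3 bears the methyl group. Gas phase, electronic energies, barriers from the minimum at the reactant end of the path; the geometries come from B3LYP-D3(BJ)/def2-SVP. At B3LYP/def2-SVP this step's barrier is 36.1 kcal/mol, at B3LYP-D3(BJ)/def2-SVP 35.9 kcal/mol: a move by -0.2 kcal/mol. Over 388 steps of the class, computed alike, that change has a median of -0.5 kcal/mol; its middle eight tenths run from -1.2 kcal/mol to +0.1 kcal/mol: this step lies inside that span. A small median move, -0.5 kcal/mol: what counts on a next step of this class computed alike is the allowance, 0.7 kcal/mol around the barrier at B3LYP/def2-SVP with the median added: it held in eight of ten or more of these steps. If nothing is added, this step's barrier at B3LYP/def2-SVP is 0.2 kcal/mol off the one at B3LYP-D3(BJ)/def2-SVP; the class's median added gives a sum of 35.6 kcal/mol, 0.3 kcal/mol away: within the allowance; here the barrier at B3LYP/def2-SVP taken as it is lies nearer than the sum. This step is itself among the 388 steps counted.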